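Two molecules, one pair of ends to join, and two ways of joining them: what can be said before any calculation enters? One partner is the diazo compound `Clc1ccc([CH:2]=[N+:5]=[N-:4])cc1`. Its chain runs C2, N5, N4: C2 bears the chlorophenyl ring and one hydrogen, N5 is the central nitrogen with the formal positive charge, and N4 is the terminal nitrogen with the formal negative charge. The other partner is the alkyne `CC[C:1]#[CH:7]`, whose triple bond joins C1, which bears the ethyl group, to C7, which bears a hydrogen.

The chain has two ends and the triple bond has two carbons, and the drawing allows both pairings. On the path named substituted carbon at nitrogen, `Clc1ccc([CH:2]=[N+:5]=[N-:4])cc1.CC[C:1]#[CH:7]>>CC[C:1]1=[CH:7][C@H:2](c2ccc(Cl)cc2)[N:5]=[N:4]1`, C2-C7 forms and N4-C1 forms. On the path named substituted carbon at carbon, `Clc1ccc([CH:2]=[N+:5]=[N-:4])cc1.CC[C:1]#[CH:7]>>CC[C:1]1=[CH:7][N:4]=[N:5][C@H:2]1c1ccc(Cl)cc1`, C2-C1 forms and N4-C7 forms. Each product has a ring of five atoms, with a double bond between C1 and C7 and another between N4 and N5. In both products C2-N5 drops to a single bond. The starting structures are identical, and only the pairing differs.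

The drawing ends there. Three things remain to be known. What does each transition state look like? What barrier does each path have, counted from one common zero? And does that barrier separate the two paths at all?

Take the geometry of each path in turn, since a claim about energy needs a structure behind it. In both saddle points the reacting atoms form a ring of five atoms. The optimised structure on the nitrogen path has C2-C7 at 2.23 Å and N4-C1 at 2.30 Å at the transition state of the substituted carbon at nitrogen path. Distances alone leave open how much bond is present, and a second measure is needed. Here by bond order is meant the Wiberg bond order in the IAO basis, at B3LYP-D3(BJ)/def2-SVP. How far have the two new bonds of this path come? C2-C7 has covered 30% of the way to its product bond order at the transition state of the substituted carbon at nitrogen path, and N4-C1 has covered 24% of the way to its product bond order.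

The same questions go to the other path. Its saddle point shows C2-C1 at 2.27 Å and N4-C7 at 2.24 Å at the transition state of the substituted carbon at carbon path. On the matter of bond order, C2-C1 has covered 29% of the way to its product bond order, and N4-C7 has covered 26% of the way to its product bond order. Does either new bond stand apart from its partner here? At the transition state of the substituted carbon at carbon path, C2-C1 and N4-C7 are about equally far along. And where along the reaction coordinate do these saddle points lie? In the calculation, the transition state is early in both paths.

Now the heights, and a sceptic wants the convention fixed before accepting any of them. Throughout, the setting, unless another is named: electronic energy, ωB97M-V/def2-TZVP//B3LYP-D3(BJ)/def2-SVP, the gas phase, with a barrier measured from the separated molecules. Both paths start from the same pair of molecules, and the zero is shared. What, then, does each path show? The computed result is that the barrier in electronic energy above the separated molecules at ωB97M-V/def2-TZVP//B3LYP-D3(BJ)/def2-SVP in the gas phase on the substituted carbon at carbon path, 17.1 kcal/mol, and that on the substituted carbon at nitrogen path, 16.9 kcal/mol, are about the same. What is the gap between them? Here the barrier in electronic energy above the separated molecules at ωB97M-V/def2-TZVP//B3LYP-D3(BJ)/def2-SVP in the gas phase of the substituted carbon at nitrogen path and that of the substituted carbon at carbon path lie 0.2 kcal/mol apart, which counts as about the same. Can a gap of that size single out one path? On this point, the substituted carbon at nitrogen path and the substituted carbon at carbon path lie too close to name a winner.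

Two further readings remain to be looked at. What about the other end of each path, the two ring products? For these, the reaction energy in electronic energy between the separate, relaxed molecules of the two sides at ωB97M-V/def2-TZVP//B3LYP-D3(BJ)/def2-SVP in the gas phase on the substituted carbon at carbon path, -53.0 kcal/mol, and that on the substituted carbon at nitrogen path, -53.4 kcal/mol, are about the same. And what do the same saddle points give at the level of the geometry itself? There the barrier in electronic energy above the separated molecules at B3LYP-D3(BJ)/def2-SVP in the gas phase on the substituted carbon at carbon path, 13.6 kcal/mol, and that on the substituted carbon at nitrogen path, 13.5 kcal/mol, are about the same.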